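Which bonds have to be made and broken in `C=C[CH:1]=[C:7]=O.CCO[CH:3]=[CH2:2]>>C=C[C@H:1]1[C:7](=O)[CH2:2][C@@H:3]1OCC`?

As drawn, from left to right, this step is a [2+2] cycloaddition of a ketene with an alkene to a cyclobutanone.

C1-C3 forms, and C7-C2 forms. C1-C7 drops to a single bond, and C2-C3 drops to a single bond. No pair of bonded atoms comes apart.

What do the two molecules bring to those bonds? In the ketene, C1 bears one hydrogen and a vinyl group and is double-bonded to C7, and C7 is double-bonded to the carbonyl oxygen. The alkene is ethyl vinyl ether: C2 is a terminal methylene carbon, double-bonded to C3, and C3 bears one hydrogen and the ethoxy group, attached through its oxygen.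

What does the product look like? C1, C7, C2 and C3 make up a four-membered ring of carbon atoms. C7 is the ring's carbonyl carbon, and C2 is a methylene carbon between C7 and C3. The carbons with the vinyl and ethoxy groups are neighbours in the ring, and both are stereocentres, each with the configuration drawn.

Every structure stays as optimised in the gas phase; a solvent model changes the energy alone; the level is B3LYP-D3(BJ)/def2-SVP throughout, and the kind of energy is electronic; as its zero a barrier has the separated molecules.

In the gas phase this step's barrier is 10.0 kcal/mol; in a conductor-like polarizable continuum model of toluene it is 7.3 kcal/mol; the shift with the change of medium is -2.7 kcal/mol.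

With 79 steps of this class counted, the barrier shifts by a median of -1.7 kcal/mol, in eight of ten steps by -3.1 kcal/mol to -0.9 kcal/mol; this step, itself counted, lies within that span.

Turning to a further step of this class, take 1.7 kcal/mol off its barrier in the gas phase to estimate the one in the conductor-like model of toluene; the margin on that is 1.4 kcal/mol, the farthest that the span runs from its median; the margin tells how well the one medium's barrier can stand in for the other's, nothing on the continuum model's accuracy; more than half of the median shift is margin here (1.4 kcal/mol of 1.7 kcal/mol): the direction carries to a further step, the size much less so.

This step's barrier by the rule is 10.0 kcal/mol less 1.7 kcal/mol, which is 8.3 kcal/mol; computed in the conductor-like model of toluene, the barrier is 7.3 kcal/mol, a distance of 1.0 kcal/mol, inside the margin; without the 1.7 kcal/mol of the rule the gap is 2.7 kcal/mol.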